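`C[C:4]#[N+:8][CH2-:6].COB(OC)[C:7]#[CH:2]`

Two bonds have to be made: C4-C2 forms and C6-C7 forms. None is broken outright. The partners are `C[C:4]#[N+:8][CH2-:6]` and `COB(OC)[C:7]#[CH:2]`, and the ring they give is `COB(OC)[C:7]1=[CH:2][C:4](C)=[N:8][CH2:6]1`.

In the first partner the three reacting atoms stand in a row. C4 carries a methyl group and is drawn with a triple bond to N8; N8 bears the formal positive charge; C6 is a methylene end with the formal negative charge. In the second partner C2 is the terminal carbon of an alkyne and holds one hydrogen, while C7 is the inner alkyne carbon and holds the boron atom with its two methoxy groups. The terminal carbon C2 is joined to the methyl-bearing C4, and the boron-bearing C7 is joined to the methylene carbon C6.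

The multiple bonds give way as the ring closes. C4-N8 drops to a double bond. C2-C7 drops to a double bond. The formal charges on N8 and C6 are gone in the product. The product ring as drawn has five members, and the boron group stays on C7, next to the ring methylene group.

At the transition state the reacting atoms C4, N8, C6, C7 and C2 form a ring of five atoms.

Three questions are open. How high is the barrier? Where on the path does the transition state lie? How far apart are the two pairs of carbon atoms at the two ends of the stretch in which the bonds change?

Two conventions come first. For the energies, the level is B3LYP-D3(BJ)/def2-SVP in the gas phase and the energies are given in electronic energy, unless something else is named; a barrier is counted from the complex of the two partners. For the bonds, by bond order is meant the Wiberg bond order in the IAO basis, by charge the IAO charge.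

The walk along the path starts at the reactant end, and the things to look at there are the two carbon-carbon distances between the partners. In the calculation, at 3% of the stretch of the path in which the bonds change the electronic energy at B3LYP-D3(BJ)/def2-SVP in the gas phase is 2.9 kcal/mol above the complex of the two partners, with C4-C2 at 2.62 Å (bond order 0.10), C6-C7 at 2.96 Å (0.05).

The next thing to look at is the saddle point itself. On its position, the transition state comes at 22% of the stretch of the path in which the bonds change. By the measure of bond change, judged by how far the bond changes have come, the transition state is early. As for the height, the path's own level yields a barrier in electronic energy above the complex of the two partners at B3LYP-D3(BJ)/def2-SVP in the gas phase that comes to 4.3 kcal/mol. A single-point energy on the same geometry gives a barrier in electronic energy above the complex of the two partners at ωB97M-V/def2-TZVP//B3LYP-D3(BJ)/def2-SVP in the gas phase that comes to 6.3 kcal/mol.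

Does an intermediate interrupt the path beyond the saddle point? Over its whole length, the path has a single stage.

Each new bond can then be located by the point at which its bond order has gone midway. For the bond to the terminal alkyne carbon, C4-C2 reaches half of its change at 42% of the stretch of the path in which the bonds change. For the bond to the boron-bearing carbon, C6-C7 reaches half of its change at 62% of that stretch.

What remains is the product end, where the same two distances are to be read again, now as ring bonds, along with the energy of the closed ring. There, at 98% of the stretch of the path in which the bonds change the electronic energy at B3LYP-D3(BJ)/def2-SVP in the gas phase is 65.1 kcal/mol below the complex of the two partners, with C4-C2 at 1.50 Å (bond order 1.06), C6-C7 at 1.62 Å (0.92).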